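Bonds to make across `[CH:3]#[N+:8][NH-:7].C[C:6](c1cccs1)=[O:2]>>C[C@@:6]1(c2cccs2)[NH:7][N:8]=[CH:3][O:2]1`: C3-O2 and N7-C6, both new on the product side. The step drawn here, read from left to right, is a 1,3-dipolar cycloaddition of a nitrile imine to a carbonyl group.

Notes to self, left side. `[CH:3]#[N+:8][NH-:7]` is a chain of three heavy atoms: C3 is a terminal carbon bearing one hydrogen and triple-bonded to N8, and N8 is joined to N7, which bears one hydrogen. The formal charges are plus on N8 and minus on N7. The partner `C[C:6](=[O:2])c1cccs1` is a ketone, with O2 as the carbonyl oxygen; C6 carries a methyl group and a thiophene ring, attached through the ring carbon next to sulfur.

Right side: one molecule, `C[C@@:6]1(c2cccs2)[NH:7][N:8]=[CH:3][O:2]1`, with a five-membered ring made up of O2, C3, N8, N7 and C6. No connection between atoms is gone on this side. C3-N8 drops to a double bond. O2-C6 drops to a single bond. The formal charges on N8 and N7 are absent from the drawn product. C6 has four neighbours here, N7 being the new one, and it is a stereocentre, drawn in one configuration.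

The geometries, the harmonic frequencies and the energies all come from one level, B3LYP-D3(BJ)/def2-SVP in the gas phase; the class is one in which two molecules become one; each reaction energy is the difference between the separate, relaxed molecules of the two sides: what the product side has, less what the reactant side has; 298.15 K, every species an ideal gas at 1 atm. A correction of +17.9 kcal/mol leads from this step's reaction energy of -43.5 kcal/mol in electronic energy to -25.6 kcal/mol in free energy. The entropy term alone comes to +14.0 kcal/mol: the product is one molecule where two moved and turned freely, and that motion is now vibration; the rest of the correction, +3.9 kcal/mol, is zero-point energy and thermal enthalpy. Over 22,021 computed steps of every class in which two molecules become one (up to 28 non-hydrogen atoms), +18.1 kcal/mol is the median correction, and from +16.1 kcal/mol to +19.7 kcal/mol lie four in five; for a similar step of a class not counted here: add 18.1 kcal/mol to its electronic reaction energy; margin 2.0 kcal/mol. That count is mostly of cycloadditions, though, and a whole class of any kind can lie outside its margin, often at about 15 kcal/mol. Counting this class alone, 67 steps give a median correction of +19.0 kcal/mol, four in five between +17.7 kcal/mol and +20.1 kcal/mol; the step told here stands inside that range. On a further step of the class the estimate of the reaction energy in free energy is its electronic reaction energy plus 19.0 kcal/mol, give or take 1.3 kcal/mol, as far as that range reaches from the median; a margin here is on the correction alone, not on the reaction energy's own accuracy. On this step, by the count of molecules alone, -43.5 kcal/mol plus 18.1 kcal/mol gives -25.4 kcal/mol, 0.2 kcal/mol from the computed -25.6 kcal/mol: inside the count's margin of 2.0 kcal/mol. The class's rule, worked likewise: -43.5 kcal/mol plus 19.0 kcal/mol gives -24.5 kcal/mol, 1.1 kcal/mol from the computed -25.6 kcal/mol, inside the class's margin of 1.3 kcal/mol; of the two the rule by the count of molecules lands nearer.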